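`C/[C:7](=[CH:8]/O)[NH:1]O.[NH:4]=[CH2:5]`

Six atoms make up the ring in which the bonds change at the saddle point: N1, C7, C8, C5, N4 and H1. The first reactant, `C/[C:7](=[CH:8]/O)[NH:1]O`, carries a hydroxyl group and H1 on N1, and N1 is attached to C7, which bears a methyl group and is double-bonded to C8; C8 carries a hydroxyl group of its own. The second reactant is `[NH:4]=[CH2:5]`, with a double bond between C5 and N4. In the product `C/[C:7]([CH:8](O)[CH2:5][NH2:4])=[N:1]\O` the two molecules are joined. C8-C5 forms. N4-H1 forms, and N1-H1 breaks, so H1 passes from one nitrogen atom to the other. Within the drawn structures C8-C7 drops to a single bond, C7-N1 rises to a double bond, and C5-N4 drops to a single bond. Six bonds change in this one step, three of them between the atoms of the first reactant.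

The saddle point and the minima on both sides were optimised at B3LYP-D3(BJ)/def2-SVP, and every other level named below is a single point on those geometries. How high is the barrier of this step, and by how much does the number move when the level is exchanged? For what comes next, energies are given in electronic energy at B3LYP-D3(BJ)/def2-SVP in the gas phase, unless something else is named, and a barrier is counted from the separated molecules. For the step as described, the calculation gives a 6.6 kcal/mol barrier in electronic energy above the separated molecules at B3LYP-D3(BJ)/def2-SVP in the gas phase. With the same functional and basis set, the calculation gives a 12.5 kcal/mol barrier in electronic energy above the separated molecules at B3LYP/def2-SVP//B3LYP-D3(BJ)/def2-SVP in the gas phase. The next functional, in another basis set, gives a 12.3 kcal/mol barrier in electronic energy above the separated molecules at M06-2X/def2-TZVP//B3LYP-D3(BJ)/def2-SVP in the gas phase. The remaining functional gives a 14.6 kcal/mol barrier in electronic energy above the separated molecules at ωB97M-V/def2-TZVP//B3LYP-D3(BJ)/def2-SVP in the gas phase.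

The shifts against the level of the geometry come in the same order of levels. According to the calculation, going from B3LYP-D3(BJ)/def2-SVP to B3LYP/def2-SVP//B3LYP-D3(BJ)/def2-SVP, in electronic energy in the gas phase, raises the barrier, counted from the separated molecules, by 5.9 kcal/mol. Next, going from B3LYP-D3(BJ)/def2-SVP to M06-2X/def2-TZVP//B3LYP-D3(BJ)/def2-SVP, in electronic energy in the gas phase, raises the barrier, counted from the separated molecules, by 5.8 kcal/mol. Finally, going from B3LYP-D3(BJ)/def2-SVP to ωB97M-V/def2-TZVP//B3LYP-D3(BJ)/def2-SVP, in electronic energy in the gas phase, raises the barrier, counted from the separated molecules, by 8.0 kcal/mol.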